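The 3-methoxyphenyl member: `COc1cccc([C:8]#[C:9][CH2:6][N+:7](C)(C)[O-:4])c1>>COc1cccc([C:8](=[C:9]=[CH2:6])[O:4][N:7](C)C)c1`. The 4-cyanophenyl member: `C[N+:7](C)([O-:4])[CH2:6][C:9]#[C:8]c1ccc(C#N)cc1>>C[N:7](C)[O:4][C:8](c1ccc(C#N)cc1)=[C:9]=[CH2:6]`.

Each of the two reactions drawn here, read from left to right, is a [2,3] shift of propargylamine N-oxides to O-allenyl hydroxylamines.

One change between the two structures: the aryl group on C8. The 3-methoxyphenyl member has a methoxy group on the ring, meta to the ring carbon bonded to C8; the 4-cyanophenyl member has a cyano group on the ring, para to that carbon. Note for later: the varied aryl group sits directly on a reacting atom, C8, which gains a bond, while the methoxy and cyano groups themselves are further off, out on the ring.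

The rest of the drawing is the same in both members. Each reactant has a formally positive nitrogen, N7, carrying two methyl groups, the formally negative oxygen O4 and the methylene carbon C6. C6 is joined to the alkyne carbon C9, and C9 is triple-bonded to C8.

Bond changes, same for both members: C8-O4 forms and C6-N7 breaks, in the same step. C9-C6 is drawn single on the left and rises to a double bond on the right; C8-C9 is drawn triple on the left and double on the right.

Products: C8, C9 and C6 now form an allene with a methylene end at C6. C8 carries the aryl group and O4, and O4 stays bonded to N7, which keeps its two methyl groups. Both formal charges are gone.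

Gaps of 1.0 kcal/mol or less are left uncalled; the zero of both barriers is the reactant at its lowest located minimum; the kind of energy and the medium stay the same throughout: electronic energy, in the gas phase; the geometries come from B3LYP-D3(BJ)/def2-SVP for both levels.

At M06-2X/def2-TZVP one finds a barrier of 25.6 kcal/mol for the 3-methoxyphenyl member and of 22.6 kcal/mol for the 4-cyanophenyl member, a gap of 3.0 kcal/mol with the 4-cyanophenyl member as the lower.

The 3-methoxyphenyl member comes to a barrier of 22.8 kcal/mol at ωB97M-V/def2-TZVP, the 4-cyanophenyl member to one of 20.0 kcal/mol: the two lie 2.8 kcal/mol apart, and the 4-cyanophenyl member has the lower barrier.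

Set against M06-2X/def2-TZVP, ωB97M-V/def2-TZVP moves the 3-methoxyphenyl member's barrier by -2.8 kcal/mol and the 4-cyanophenyl member's by -2.6 kcal/mol: the gap (the 4-cyanophenyl member's barrier less the 3-methoxyphenyl member's) goes from -3.0 kcal/mol to -2.8 kcal/mol and so moves by 0.2 kcal/mol.

Over 46 counted pairs, made of 36 reactions of this class, the same change of level moves a barrier by 1.4 kcal/mol in the median and a pair's gap by 0.2 kcal/mol, sizes without sign; eight of ten gaps move by 0.3 kcal/mol or less; where the gap is called at M06-2X/def2-TZVP, in 22 pairs, the order holds at ωB97M-V/def2-TZVP in 18, turns in none and is too close to call in 4; this pair is among those counted.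

With a further pair of the class in view, take the gap at M06-2X/def2-TZVP as the estimate of the gap at ωB97M-V/def2-TZVP, usually to within 0.3 kcal/mol; a single barrier is another matter: its median move, 1.4 kcal/mol, is at least twice the gap's, 0.2 kcal/mol; how true either level is lies outside these numbers.

For this pair the gap's move is 0.2 kcal/mol: within the 0.3 kcal/mol that covers eight cases of ten; the 4-cyanophenyl member has the lower barrier at M06-2X/def2-TZVP and at ωB97M-V/def2-TZVP alike: the order holds.

How often such an estimate holds was counted on some computed cases of the class; for further cases it may hold less often.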